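The forecaster judged this a hard case at first sight of the ring. I write the step down: `COC(=O)[C:1]1=[C:8](C(=O)OC)[CH2:5][C:9](=O)[O:7][CH2:3]1>>COC(=O)[C:1]([C:8](C(=O)OC)=[CH2:5])=[CH2:3].O=[C:9]=[O:7]`. I read it off before anything else. The ring has six atoms: C1, C8, C5, C9, O7 and C3. C1 and C8 each carry an ester group. C9 carries the carbonyl oxygen and sits between C5 and O7. Two bonds break, C5-C9 and C3-O7. C9 leaves with O7 as carbon dioxide. C3, C1, C8 and C5 stay behind as the four carbons of the diene, and the two ester groups end up on its inner carbons.

The step drawn here, read from left to right, is a retro-hetero-Diels-Alder loss of carbon dioxide from a 3,6-dihydro-2-pyranone to a diene.

I start with the height of the climb. The forecaster reasoned that carbon dioxide was a very poor partner in either direction. It argued that a strong carbon-oxygen bond and a carbon-carbon bond would both have to be disrupted. It thought the return would be a weak new pi system and a very stable small molecule. The forecaster expected the two ester groups to stabilise the developing diene. The barrier should then be somewhat below that of the bare parent ring but should still be high.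

I turn to the two breaking bonds. The forecaster reasoned that C3-O7 was the polar one. It expected carboxylate-like character at O7 and allylic character at C3 to assist that cleavage. C3-O7 should therefore be the more advanced bond, and C5-C9 should trail it.

Last comes the place of the saddle point. The forecaster assumed the fragmentation to be uphill in enthalpy. It reasoned that the ring must be well opened before the diene conjugation appears. The saddle point should therefore be late and close in geometry to the separating products.

Now the calculation. For the energies, barriers are counted from the minimum at the reactant end of the path; unless something else is named they are given in electronic energy with zero-point energy, in the gas phase, at ωB97X-D/def2-TZVP//B3LYP-D3(BJ)/def2-SVP. I go straight to the climb. Across five levels, the barrier in electronic energy with zero-point energy above the minimum at the reactant end of the path in the gas phase, always with the saddle point and the minima on both sides as optimised at B3LYP-D3(BJ)/def2-SVP, comes to 38.2 kcal/mol at B3LYP-D3(BJ)/def2-SVP, 38.2 kcal/mol at B3LYP/6-31G(d), 35.1 kcal/mol at B3LYP-D3(BJ)/def2-TZVP, 44.7 kcal/mol at M06-2X/def2-TZVP and 42.8 kcal/mol at ωB97X-D/def2-TZVP. The blind forecast of 44.0 kcal/mol for the barrier in electronic energy with zero-point energy above the minimum at the reactant end of the path at ωB97X-D/def2-TZVP//B3LYP-D3(BJ)/def2-SVP in the gas phase came out 1.2 kcal/mol too high, which counts as a hit. Does the medium move it? Going from the gas phase to the SMD (solvation model based on density) continuum model of acetonitrile at B3LYP-D3(BJ)/def2-SVP, in electronic energy, moves the barrier, counted from the reactant at its lowest located minimum, by 0.2 kcal/mol, which counts as about the same. Going from the gas phase to the SMD (solvation model based on density) continuum model of toluene at B3LYP-D3(BJ)/def2-SVP, in electronic energy, moves the barrier, counted from the reactant at its lowest located minimum, by 0.5 kcal/mol, which counts as about the same. I also note the two ends of the path, with a reaction energy in electronic energy with zero-point energy between the minima at the two ends of the path at ωB97X-D/def2-TZVP//B3LYP-D3(BJ)/def2-SVP in the gas phase that comes to -6.3 kcal/mol. The forecaster's guess that the fragmentation would be uphill does not hold at this level, between these minima.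

On to the geometry, and I take the carbon-carbon bond now. The ring starts with a C5-C9 distance of 1.52 Å at the reactant end of the path. The saddle point has a C5-C9 distance of 1.84 Å at the transition state. The forecast of 2.30 Å for C5-C9 came out 0.46 Å too long.

Then the carbon-oxygen bond. The ring starts here with a C3-O7 distance of 1.43 Å at the reactant end of the path. Opposite that stands a C3-O7 distance of 2.13 Å at the transition state. The forecast of 2.10 Å for C3-O7 came out 0.03 Å too short, which counts as a hit.

I want the electrons as well, so I fix the terms: bond orders are Wiberg bond orders in the IAO basis and charges are IAO charges, at B3LYP-D3(BJ)/def2-SVP. On C5 I find a charge of -0.31 e on C5 at the reactant end of the path, and beside it a charge of -0.31 e on C5 at the transition state. On C9 I find a charge of 0.52 e on C9 at the reactant end of the path, and beside it a charge of 0.55 e on C9 at the transition state.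

What do the bonds look like at the saddle point? The breaking pair shows C5-C9 with a bond order of 0.54 and C3-O7 with a bond order of 0.30. The carbon frame shows C5-C8 with a bond order of 1.34, C1-C3 with a bond order of 1.45 and C8-C1 with a bond order of 1.30. The departing fragment shows O7-C9 with a bond order of 1.53.

How far has each breaking bond come? C5-C9 has made 44% of its change in bond order. C3-O7 has made 68% of its change in bond order. At the transition state, C3-O7 is further along than C5-C9. I record a synchronicity of 0.78 at the transition state. The path runs in one stage. On average the two breaking bonds stand at 56% of their change in bond order at the transition state. The blind forecast that the transition state would be late does not hold: the saddle point is central.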